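`C[C:9](=[O:3])[C@@H:7](c1ccncc1)[SiH:4](C)C`

The reacting atoms sit in a short chain. C7 carries a pyridine ring, a hydrogen and the silicon atom Si4, and it is joined to the carbonyl carbon C9. C9 bears a methyl group and the carbonyl oxygen O3, while Si4 bears two methyl groups and a hydrogen. The step as drawn is `C[C:9](=[O:3])[C@@H:7](c1ccncc1)[SiH:4](C)C>>C/[C:9]([O:3][SiH:4](C)C)=[CH:7]\c1ccncc1`. The step drawn here, read from left to right, is a 1,3-shift of a silyl group from carbon to oxygen. Read off the two sides, Si4-O3 forms and Si4-C7 breaks. C7-C9 rises to a double bond, and C9-O3 drops to a single bond. The pyridine ring and the methyl groups are drawn alike on both sides.

From these structures one would expect Si4 to pass from C7 to O3 in a single concerted event, with no discrete intermediate on the way. The forecaster pictured a cyclic transition state with Si4 roughly between C7 and O3. The forecaster reasoned that the pyridine ring on C7 would stabilise negative charge as Si4-C7 lengthened. It concluded that Si4-C7 should be the leading coordinate and that Si4-O3 should complete afterward. The transition state should lie at a middling position with both bonds partially formed. The forecaster argued that swinging Si4 from C7 toward O3 would set the barrier, and that the pyridine ring would lower it.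

Following the path calls for two conventions. Barriers are counted from the minimum at the reactant end of the path; unless something else is named they are given in electronic energy, in the gas phase, at B3LYP-D3(BJ)/def2-SVP. By bond order is meant the Wiberg bond order in the IAO basis, by charge the IAO charge.

The atoms to look at on the way are Si4, O3 and C7. 49% into the stretch of the path in which the bonds change, the electronic energy at B3LYP-D3(BJ)/def2-SVP in the gas phase stands at 26.4 kcal/mol above the minimum at the reactant end of the path; Si4-O3 is 2.07 Å long (bond order 0.31), Si4-C7 is 2.21 Å long (0.49).

Where does the transition state lie? The transition state lies at 57% of the stretch of the path in which the bonds change. The blind forecast that the transition state would be central holds: the two forming and breaking bonds have made 55% of their change in bond order at the transition state, on average: by that measure (under 40% early, over 60% late) it is central; where it lies on the way, in per cent of the stretch, is another measure.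

How high is the barrier at that point? The calculation gives a barrier in electronic energy above the minimum at the reactant end of the path at ωB97M-V/def2-TZVP//B3LYP-D3(BJ)/def2-SVP in the gas phase that comes to 25.0 kcal/mol. The path itself carries a barrier in electronic energy above the minimum at the reactant end of the path at B3LYP-D3(BJ)/def2-SVP in the gas phase that comes to 27.6 kcal/mol. The blind forecast of 29.0 kcal/mol for the barrier in electronic energy above the minimum at the reactant end of the path at B3LYP-D3(BJ)/def2-SVP in the gas phase lies 1.4 kcal/mol over the calculated value and counts as a hit.

Do Si4-C7 and Si4-O3 change one after the other? The blind forecast that Si4-C7 would change before Si4-O3 along the path does not hold: along the path Si4-C7 and Si4-O3 change together. At the transition state, Si4-C7 and Si4-O3 are about equally far along. Si4-C7 reaches half of its change at 54% of the stretch of the path in which the bonds change, and Si4-O3 reaches half of its change at 56% of that stretch.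

As for the shape of the path, the blind forecast that the path would run in one stage holds: the path runs in one stage.

Next, the atoms to look at are once more Si4, O3 and C7. 98% into the stretch of the path in which the bonds change, the electronic energy at B3LYP-D3(BJ)/def2-SVP in the gas phase stands at 11.1 kcal/mol above the minimum at the reactant end of the path; Si4-O3 is 1.76 Å long (bond order 0.69), Si4-C7 is 2.76 Å long (0.03).

The point at 98% of that stretch is not the path's end: its energy stands 22.0 kcal/mol above the minimum at the product end of the path. The step has a reaction energy in electronic energy between the minima at the two ends of the path at B3LYP-D3(BJ)/def2-SVP in the gas phase that comes to -10.9 kcal/mol.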